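Let us start with what stands on the board: the nitrone `CC/[CH:5]=[N+:2](/C)[O-:3]` and the alkyne `FC(F)(F)[C:4]#[CH:7]`. C5 of the nitrone carries the ethyl group and one hydrogen, and it is double-bonded to N2. N2 carries the methyl group and a formal positive charge, and O3 beside it carries the formal negative charge. In the alkyne, C4 bears the trifluoromethyl group and C7 bears the hydrogen.

The two ends of the nitrone, C5 and O3, have to reach the two carbons of the triple bond, and the reacting atoms make a ring of five atoms at the transition state. We have two ways to pair these ends. On the substituted carbon at carbon path, C5-C4 forms and O3-C7 forms, and we arrive at `CC[C@H:5]1[C:4](C(F)(F)F)=[CH:7][O:3][N:2]1C`, with the trifluoromethyl group on the ring carbon next to C5. On the substituted carbon at oxygen path, C5-C7 forms and O3-C4 forms, and we arrive at `CC[C@H:5]1[CH:7]=[C:4](C(F)(F)F)[O:3][N:2]1C`, with the trifluoromethyl group on the ring carbon bound to O3.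

What should we look for at this fork? The forecaster reasoned that the filled orbital of the nitrone would meet the empty orbital of the alkyne. It reasoned that the filled orbital would have its larger lobe on O3 and that the empty orbital of the nitrone would have its larger lobe on C5. The forecaster thought that the trifluoromethyl group would pull the empty orbital of the alkyne toward C7. The forecaster judged that O3 should pair with C7 and C5 with C4. The forecaster reasoned that the ethyl and trifluoromethyl groups would approach each other on that path at only a mild penalty. The forecaster expected that the substituted carbon at carbon path would have the lower barrier, and it guessed a figure for the gap between the two.

The level is ωB97M-V/def2-TZVP//B3LYP-D3(BJ)/def2-SVP in the gas phase and the energies are given in electronic energy, unless something else is named; a barrier is counted from the separated molecules. The blind forecast that the substituted carbon at carbon path would have the lower barrier holds: the barrier in electronic energy above the separated molecules at ωB97M-V/def2-TZVP//B3LYP-D3(BJ)/def2-SVP in the gas phase on the substituted carbon at carbon path, 7.3 kcal/mol, is lower than that on the substituted carbon at oxygen path, 9.2 kcal/mol. On the size of the separation, the blind forecast of 1.5 kcal/mol for the gap by which the substituted carbon at carbon path would lie below the other, both barriers taken in electronic energy above the separated molecules at ωB97M-V/def2-TZVP//B3LYP-D3(BJ)/def2-SVP in the gas phase, came out 0.4 kcal/mol too small, which counts as a hit.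

Back at the fork, the substituted carbon at carbon path is favoured over the substituted carbon at oxygen path, of the paths computed. As a single figure, the barrier in electronic energy above the separated molecules at ωB97M-V/def2-TZVP//B3LYP-D3(BJ)/def2-SVP in the gas phase of the substituted carbon at oxygen path lies 1.9 kcal/mol above that of the substituted carbon at carbon path.

What do the two saddle points look like? We draw the substituted carbon at carbon geometry with lengths of 2.28 Å for C5-C4 and 2.06 Å for O3-C7 at the transition state of the substituted carbon at carbon path. On the other branch, the optimised structure has lengths of 2.23 Å for C5-C7 and 2.11 Å for O3-C4 at the transition state of the substituted carbon at oxygen path.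

Now we ask how far these bonds have come, and here the bond orders are of Wiberg's kind, in the IAO basis, at B3LYP-D3(BJ)/def2-SVP. Turning to the progress of the bonds, at the transition state of the substituted carbon at carbon path, O3-C7 and C5-C4 are about equally far along. Across the fork, the two paths are about the same in the mean share of their change in bond order that the two forming bonds have made and the synchronicity, all at the transition state. As for where the saddle points sit, the transition state is early in both paths.

A second pair of barriers goes on the board: the barrier in electronic energy above the separated molecules at B3LYP-D3(BJ)/def2-SVP in the gas phase on the substituted carbon at oxygen path, 4.8 kcal/mol, is higher than that on the substituted carbon at carbon path, 2.3 kcal/mol. Finally we compare the two products: the reaction energy in electronic energy between the separate, relaxed molecules of the two sides at ωB97M-V/def2-TZVP//B3LYP-D3(BJ)/def2-SVP in the gas phase on the substituted carbon at oxygen path, -54.1 kcal/mol, is higher than that on the substituted carbon at carbon path, -57.9 kcal/mol.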